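Study note on one step, for later: `c12cc(Cl)ccc1S[C@@H:9](C)[C:3](C(=O)Nc1ncccc1)=[C:6]2O.C1(c2ccccc2C(=O)[N:5]1[O:1])=O>>[C:6]1(O)c2c(ccc(Cl)c2)S[C:9](C)[C:3]=1C(Nc1ncccc1)=O.O=C1c2c(C([N:5]1[OH:1])=O)cccc2`

The forecaster thought that C9 should give up H9 unusually easily. It reasoned that the ring sulfur on this tertiary carbon could stabilise an adjacent radical through its lone pair. It reasoned too that the spin could spread through the enol double bond between C3 and C6 into the amide carbonyl and the hydroxyl-bearing carbon, but it was mistaken about the amide, which sits on the middle carbon of the allyl radical and is only cross-conjugated. The forecaster concluded that the C9-H9 bond should be weak. The forecaster expected a fairly strong new bond at O1 because the two imide carbonyl groups should withdraw electron density from N5. It judged that the step should be clearly exothermic. It thought that the electrophilic oxyl oxygen should be polarity-matched to the sulfur-bearing carbon, and it expected charge-transfer stabilisation at the saddle point. Against that, the forecaster expected some cost from the radical's approach to a tertiary ring centre. It expected a further cost from partly giving up the stacking of the two partners. It assumed that the ring would have to flatten for full delocalisation of the new radical, and it concluded that the barrier would not vanish. It inferred from the exothermic step that H9 should sit closer to C9 than to O1 in the transition state. Out of all this it guessed a barrier and a length for each of C9-H9 and H9-O1. The forecaster had the drawings, the changing bonds, the method and what was asked, and no number.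

In kind, the step is a hydrogen atom transfer to the phthalimide N-oxyl radical.

Now the drawing itself. The substrate has a six-membered ring holding sulfur, fused to a benzene ring that bears chlorine. In that ring C9 carries a methyl group and H9, and it is bonded to the sulfur and to C3. C3 carries the amide, whose nitrogen sits on a pyridine ring, and C6 carries a hydroxyl group. In the phthalimide oxyl, N5 is bonded to O1 and to both carbonyl carbons of the imide. As drawn, H9-O1 forms and C9-H9 breaks. C9-C3 and N5-O1 are drawn single on both sides, and C6-C3 is drawn double on both sides. Only lengths can say anything about those.

The scale is gas-phase free energy (Grimme's treatment of low modes, 1 atm and 298 K), from the two partners' complex. Both energies and geometries stem from OrbMol v2, a neural network potential. The potential approximates ωB97M-V/def2-TZVPD. Electronic energies were corrected by a small network trained on like steps at the potential's target DFT level.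

The height of the step comes next. The step has a barrier that comes to 12.4 kcal/mol. The blind forecast of 10.0 kcal/mol for the barrier lies 2.4 kcal/mol under the calculated value. For the whole step the computation returns an energy change of -4.7 kcal/mol from the first minimum to the last, with the products still together as one complex. The start is one located arrangement of the partners, in one conformer, which need not be the lowest.

Geometry next, with the heavy atoms up front. Around C9, the ring shows a C9-C3 length of 1.51 Å at the path's reactant end, C9-C3 measuring 1.47 Å in the transition structure and C9-C3 measuring 1.37 Å at the end of the path. Next door in the ring sit C6-C3 measuring 1.36 Å at the path's start, C6-C3 measuring 1.38 Å at the saddle point and C6-C3 measuring 1.41 Å at the product end. On the other partner, the optimised structures have an N5-O1 separation of 1.25 Å at the path's reactant end, N5-O1 measuring 1.32 Å at the saddle and N5-O1 measuring 1.36 Å in the path's last minimum.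

Now the two bonds to H9. The breaking bond shows a C9-H9 separation of 1.09 Å at the path's reactant end and C9-H9 measuring 1.23 Å in the transition state. The guess of 1.26 Å for C9-H9 is 0.03 Å longer than the calculated value. The forming bond shows H9-O1 of length 0.98 Å at the product end of the path and H9-O1 measuring 1.39 Å at the transition state. The guess of 1.30 Å for H9-O1 is 0.09 Å shorter than the calculated value. A hydrogen bond that is not drawn joins a hydrogen on nitrogen that stays on its atom to a carbonyl oxygen (two bonds from N5) at the end. Thermal terms come from the uncorrected potential.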